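In `C[C:5]#[N+:6][S-:2].CO[CH:9]=[CH2:4]>>CO[C@H:9]1[C:5](C)=[N:6][S:2][CH2:4]1` the bonds to be made are C5-C9 and S2-C4, and the multiple bonds C5-N6 and C9-C4 have to be reduced by one order each. As drawn, from left to right, this step is a 1,3-dipolar cycloaddition of a nitrile sulfide to an alkene.

The nitrile sulfide is a chain of four heavy atoms: the carbon of a methyl group, then C5, N6 and S2. C5 and N6 are joined by a triple bond, N6 bears the formal positive charge, and S2, the end of the chain, bears the formal negative charge and has N6 as its one neighbour. C5 carries the methyl group as its one substituent. The atoms that take up new partners are C5 and S2, the two atoms flanking N6, and N6 itself gains no new neighbour.

The alkene is methyl vinyl ether. Its double bond joins C9 and C4. C9 bears one hydrogen and a methoxy group, attached through oxygen, and C4 is a methylene end with two hydrogens. The two carbons of the double bond therefore carry different groups, and the reaction as drawn pairs them in one specific way. C5-C9 forms between the methyl-bearing carbon and the methoxy-bearing carbon, and S2-C4 forms between the sulfur and the methylene end.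

In the same step, C9-C4 drops to a single bond and C5-N6 drops from a triple to a double bond. No bond breaks as drawn and no atom leaves, so the product holds every atom of both reactants and bears no formal charges.

The product is a five-membered ring of three carbons, one nitrogen and one sulfur. Read round the ring, the atoms are C9, C5, N6, S2 and C4, and then C9 again. The methyl group on C5 and the methoxy group on C9 stand on neighbouring ring atoms. C5 keeps its methyl group and lies in the double bond to N6. C9 keeps its hydrogen and its methoxy group and is a stereocentre, with the configuration as drawn. C4 remains a methylene group, now bonded to C9 and S2.

A bond's progress is the share made of its change in Wiberg bond order from end to end of the path; the energies, electronic, in the gas phase, at B3LYP-D3(BJ)/def2-SVP, count from the complex of the two partners. The step has a barrier of 16.5 kcal/mol and a reaction energy of -30.4 kcal/mol. At the saddle point C5-C9 measures 2.16 Å (bond order 0.33) and S2-C4 measures 2.68 Å (bond order 0.30). 32%: so far, on the mean, the two forming bonds have come at the saddle point; over 410 steps of the class, computed alike, the median is 27%, and the middle eight tenths run from 22% to 32%: this step lies at the upper edge of that span, within a point of its end. Of these steps the half with a reaction energy of -33.6 kcal/mol or under has its saddle points at a median of 26%, the other half at 29%: in this class the bonds have come less far at the saddle points of the more downhill steps; this step is of the less downhill half. The 87 classes computed alike, cut in three by their median reaction energies: in the most downhill third (-107.9 kcal/mol to -31.5 kcal/mol) the classes' saddle points lie at a median of 27%, in the middle third at 39%, in the third at the uphill end (-9.5 kcal/mol to +39.7 kcal/mol) at 51%; this step's class, at -33.6 kcal/mol, is of the first third; for related steps textbooks know this direction, the more downhill the earlier the saddle point, as the Hammond postulate. Within 5 points of the median of this step's class: there lie eight of ten or more of its steps, and so much a next step of the class has to allow for; less far the more downhill that next step is. For steps of this kind the more reliable ωB97M-V/def2-TZVP puts the reaction energy about 10 kcal/mol lower than B3LYP-D3(BJ)/def2-SVP does, which would make it about -40 kcal/mol for this step. At ωB97M-V/def2-TZVP the median reaction energy for this step's class would be about -44 kcal/mol in place of -33.6 kcal/mol.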